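Student: Which bonds change when this sulfine meets this alkene, and how high is the climb?

Tutor: Let us begin with the two structures and read what sits on each reacting atom. The sulfine is `CC(C)/[CH:9]=[S+:5]/[O-:7]`. C9 carries a hydrogen and an isopropyl group and is drawn doubly bonded to S5; S5 carries the formal positive charge, and O7, bonded to S5, carries the formal negative charge. The alkene is `CO/[CH:1]=[CH:8]\C`. C1 carries a hydrogen and a methoxy group, C8 carries a hydrogen and a methyl group, and the double bond joins C1 to C8. Written as one line, the reaction is `CC(C)/[CH:9]=[S+:5]/[O-:7].CO/[CH:1]=[CH:8]\C>>CO[C@@H:1]1[C@@H:9](C(C)C)[S:5][O:7][C@@H:8]1C`. As drawn, from left to right, this step is a 1,3-dipolar cycloaddition of a sulfine (a thiocarbonyl oxide) to an alkene. This sulfine has two forms, and this step starts from the one with the larger group on carbon across from the oxygen; its barrier and reaction energy count from that form alone.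

Now read the drawn product. C9 is joined to C1 and O7 is joined to C8, so two new bonds form. The isopropyl group stays on C9, the methoxy group stays on C1 and the methyl group stays on C8. The drawn product holds a ring of five atoms. That ring runs from C1 through C9, S5 and O7 to C8, and back to C1. C9-S5 drops to a single bond, and C1-C8 drops to a single bond.

With the structures read, we can walk along the path from the reactant end. What follows is electronic energy at B3LYP-D3(BJ)/def2-SVP in the gas phase, with each barrier counted from the complex of the two partners, wherever nothing else is named. The bond orders are of Wiberg's kind, in the IAO basis and the charges are IAO charges. Keep your eye on the two pairs that must join, C9 with C1 and O7 with C8. 1% of the way along the stretch of the path in which the bonds change, the electronic energy at B3LYP-D3(BJ)/def2-SVP in the gas phase lies 9.8 kcal/mol above the complex of the two partners; C9-C1 measures 2.64 Å (bond order 0.05), O7-C8 measures 2.64 Å (0.05).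

Where on this stretch does the transition state lie? The transition state is reached at 47% of the stretch of the path in which the bonds change. How high is that point? The climb comes out as a barrier of 19.8 kcal/mol at B3LYP-D3(BJ)/def2-SVP in the gas phase, in electronic energy, above the complex of the two partners, and beside it stands a barrier of 27.5 kcal/mol at ωB97M-V/def2-TZVP//B3LYP-D3(BJ)/def2-SVP in the gas phase, in electronic energy, above the complex of the two partners. How far have the two forming bonds come at that point? The two forming bonds have made 37% of their change in bond order at the transition state, on average: by that measure (under 40% early, over 60% late) it is early; where it lies on the way, in per cent of the stretch, is another measure. Along the path the bonds change in one stage.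

Look again at C9-C1 and O7-C8 on the other side of the saddle point. 74% of the way along the stretch of the path in which the bonds change, the electronic energy at B3LYP-D3(BJ)/def2-SVP in the gas phase lies 5.7 kcal/mol above the complex of the two partners; C9-C1 measures 1.83 Å (bond order 0.80), O7-C8 measures 1.91 Å (0.67). From the point at 74% of that stretch the energy has 37.9 kcal/mol yet to fall to the minimum at the product end of the path. The step has a reaction energy of -32.2 kcal/mol at B3LYP-D3(BJ)/def2-SVP in the gas phase, in electronic energy, between the minima at the two ends of the path. Oxidised sulfur needs a larger basis than def2-SVP. B3LYP-D3(BJ)/def2-SVP puts this step's reaction energy too low: on the same geometries ωB97M-V/def2-TZVP gives -27.7 kcal/mol.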